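`N#C[C@@H:2]([O:3][CH:6]=[CH2:1])[CH:8]=[CH2:4]`

On C2 of the reactant sit three groups besides its hydrogen: the cyano group, the ring-free oxygen O3 and the alkene carbon C8, which is double-bonded to the methylene end C4. On its other side O3 is joined to C6, and C6 is double-bonded to the methylene end C1. The reaction as drawn is `N#C[C@@H:2]([O:3][CH:6]=[CH2:1])[CH:8]=[CH2:4]>>N#C/[CH:2]=[CH:8]\[CH2:4][CH2:1][CH:6]=[O:3]`. As drawn, from left to right, this step is a Claisen-type [3,3]-sigmatropic rearrangement of an allyl vinyl or allyl aryl ether, sulfide or amine.

C1-C4 forms as a new bond and O3-C2 breaks. C6-O3 rises to a double bond, C2-C8 rises to a double bond, C1-C6 drops to a single bond and C8-C4 drops to a single bond. In the product the cyano group stays on C2, and C6 is an aldehyde carbon. At the transition state in the calculation, the reacting atoms form a ring of six atoms, in the boat shape.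

The forecaster reasoned that the cyano group on C2 would weaken O3-C2 and make its cleavage the easier event. It expected O3-C2 to change before C1-C4. Both changes should run through one cyclic transition state with no intermediate, and the path should then have a single stage. The forecaster judged that transition state central overall. The forecaster reasoned that a boat would cost more than a chair, and it thought this cost would add back what the cyano group would save.

Along the path, unless something else is named, an energy here is an electronic energy at B3LYP-D3(BJ)/def2-SVP in the gas phase and a barrier is counted from the minimum at the reactant end of the path. The bond orders are of Wiberg's kind, in the IAO basis. The two bonds to look at are C1-C4 and O3-C2, and at 24% of the stretch of the path in which the bonds change, the electronic energy at B3LYP-D3(BJ)/def2-SVP in the gas phase is 23.2 kcal/mol above the minimum at the reactant end of the path, with C1-C4 at 2.66 Å (bond order 0.12), O3-C2 at 1.79 Å (0.59).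

Where does the transition state lie? The transition state is reached at 38% of the stretch of the path in which the bonds change. The blind forecast that the transition state would be central holds: judged by how far the bond changes have come at the transition state, 42% on average (under 40% early, over 60% late), the transition state is central; the per cent of the stretch says where it lies on the way, which is another measure. Between the two bonds named, at the transition state, O3-C2 is further along than C1-C4.

How high is the barrier? The saddle point carries a 33.3 kcal/mol barrier above the minimum at the reactant end of the path, in electronic energy at ωB97M-V/def2-TZVP//B3LYP-D3(BJ)/def2-SVP in the gas phase. Beside it stands a 25.5 kcal/mol barrier above the minimum at the reactant end of the path, in electronic energy at B3LYP-D3(BJ)/def2-SVP in the gas phase. The blind forecast of 31.0 kcal/mol for the barrier in electronic energy above the minimum at the reactant end of the path at B3LYP-D3(BJ)/def2-SVP in the gas phase proved 5.5 kcal/mol too high.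

Do the bonds change together or one after the other? The blind forecast that O3-C2 would change before C1-C4 along the path holds: along the path O3-C2 changes before C1-C4. O3-C2 reaches half of its change at 32% of the stretch of the path in which the bonds change, and C1-C4 reaches half of its change at 58% of that stretch. Concerning the profile as a whole, the blind forecast that the path would run in one stage holds: the path has a single stage.

For C1-C4 and O3-C2 once more, at 97% of the stretch of the path in which the bonds change, the electronic energy at B3LYP-D3(BJ)/def2-SVP in the gas phase is 6.3 kcal/mol below the minimum at the reactant end of the path, with C1-C4 at 1.76 Å (bond order 0.88), O3-C2 at 2.45 Å (0.02). At 97% of that stretch the path is not yet at its end: the energy there lies 18.6 kcal/mol above the minimum at the product end of the path. The calculation gives a reaction energy of -24.9 kcal/mol between the minima at the two ends of the path, in electronic energy at B3LYP-D3(BJ)/def2-SVP in the gas phase.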